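As drawn, `FC(F)(F)[C:5](=[O:3])[CH-:2][N+:7]#[C:1]c1ccco1>>FC(F)(F)[c:5]1[o:3][c:1](-c2ccco2)[n:7][cH:2]1` places a trifluoromethyl group and a double bond to O3 on C5, and a furan ring and a triple bond to N7 on C1. Between these two carbons lies a chain through C2 and N7. C2 bears one hydrogen and the formal negative charge, and N7 bears the formal positive charge. The step drawn here, read from left to right, is a ring closure of a C-acyl nitrile ylide to an oxazole. The one bond drawn as forming is C1-O3, and nothing is drawn as breaking. The new ring in the product has five members. Around the new bond, C5-O3 drops to a single bond, C1-N7 drops to a double bond and C2-C5 rises to a double bond. How far apart are C1 and O3 at the saddle point, and how much of the new bond exists there? The optimised saddle point has a C1-O3 distance of 2.45 Å at the transition state, against a C1-O3 distance of 1.36 Å at the product end of the path. By bond order is meant the Wiberg bond order in the IAO basis, by charge the IAO charge, at B3LYP-D3(BJ)/def2-SVP. At the saddle point the calculation has C1-O3 with a bond order of 0.19 at the transition state, and C1-O3 has covered 10% of the way to its product bond order. The neighbouring bonds there show C5-O3 with a bond order of 1.62, C2-C5 with a bond order of 1.26 and C1-N7 with a bond order of 2.10. This is an early transition state. What happens to the charges on the two atoms that are to be joined? The carbon end of the new bond runs from C1 with a charge of 0.07 e at the reactant end of the path to C1 with a charge of 0.15 e at the transition state. The oxygen end runs from O3 with a charge of -0.42 e at the reactant end of the path to O3 with a charge of -0.45 e at the transition state. How high is the climb to this point? Unless the sentence names something else, read every energy as electronic energy at ωB97M-V/def2-TZVP on geometries from B3LYP-D3(BJ)/def2-SVP in the gas phase and every barrier as measured from the reactant at its lowest located minimum. The computed climb comes out as a barrier of 0.3 kcal/mol above the reactant at its lowest located minimum, in electronic energy at ωB97M-V/def2-TZVP//B3LYP-D3(BJ)/def2-SVP in the gas phase. Does a continuum medium shift it? At B3LYP-D3(BJ)/def2-SVP, in electronic energy, the SMD (solvation model based on density) continuum model of toluene in place of the gas phase moves the barrier, counted from the reactant at its lowest located minimum, by 0.5 kcal/mol: the two values count as about the same. Where does the step end? The closed ring lies at a reaction energy of -45.5 kcal/mol between the reactant and the product, each at its lowest located minimum, in electronic energy at ωB97M-V/def2-TZVP//B3LYP-D3(BJ)/def2-SVP in the gas phase.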